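Bonds to make and break, labels as drawn: `Fc1c(F)c(F)c([C:8]([CH:2]=[CH2:4])=[N+:3]=[N-:1])c(F)c1F>>Fc1c(F)c(F)c([C:8]2=[CH:2][CH2:4][N:1]=[N:3]2)c(F)c1F`. As drawn, from left to right, this step is a 1,5-electrocyclisation of a vinyldiazo compound to a 3H-pyrazole.

Start with the reactant, `[CH2:4]=[CH:2][C:8](=[N+:3]=[N-:1])c1c(F)c(F)c(F)c(F)c1F`. C8 is the hub: it carries the pentafluorophenyl ring, the vinyl group through C2, and the diazo unit through N3. Now the reacting atoms, one at a time. C2 has one hydrogen and is bonded to C8 and C4. C4 is the methylene end of the vinyl group, with two hydrogens. N3 stands between C8 and N1 and bears the formal plus charge. N1 is the terminal nitrogen, bonded to N3 alone, and bears the formal minus charge. The two charges cancel, so the molecule is neutral overall. The aryl ring has fluorine at all five of its free positions, and none of its bonds appears among the changes.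

Now the bond changes. C4-N1 forms: this is the one new bond in the drawing, and it joins the two ends of the chain C4, C2, C8, N3, N1. No bond breaks outright. C4-C2 drops to a single bond. C2-C8 rises to a double bond. C8-N3 drops to a single bond. N3 and N1 carry a double bond in both drawings.

What is new in the product, `Fc1c(F)c(F)c([C:8]2=[CH:2][CH2:4][N:1]=[N:3]2)c(F)c1F`, is a five-membered ring made of C8, C2, C4, N1 and N3. C4 is now a ring methylene bonded to N1, the formal charges are gone, and the aryl ring stays on C8.

Counted from the reactant at its lowest located minimum; in this class one molecule passes through the saddle point; all at B3LYP-D3(BJ)/def2-SVP in the gas phase, the geometries and harmonic frequencies too. Added here is the change in zero-point energy, the energy that a molecule's vibrations keep even at absolute zero. 23.7 kcal/mol in electronic energy, 22.9 kcal/mol with zero-point energy: a correction of -0.8 kcal/mol. 57 reactions counted for the class: a median correction of -1.0 kcal/mol, four in five between -1.2 kcal/mol and -0.8 kcal/mol. Among these reactions a correction of -1.0 kcal/mol brought the electronic barrier to the one with zero-point energy, within a margin of 0.2 kcal/mol, in at least four cases in five. 23.7 kcal/mol less 1.0 kcal/mol leaves 22.7 kcal/mol; computed: 22.9 kcal/mol; the gap, 0.2 kcal/mol, lies inside the margin.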